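In `CC(=O)[N:6]1C[CH2:9]1>>CC(=O)[NH+:6]1C[CH-:9]1`, the bond to be made is N6-H9 and the bond to be broken is C9-H9. A class here gathers steps in which the same bonds change; in this step a hydrogen-nitrogen bond forms and a carbon-hydrogen bond breaks; its fellow members are steps that start from one molecule, from two public data sets, recomputed here. The sorting looks at the changing bonds and at which of them share an atom, at nothing beyond in the molecule; the members hold up to 9 non-hydrogen atoms. The reactant is a neutral aziridine, a three-membered ring of N6, C9 and one further carbon, which is a methylene group bonded to both. N6 bears an acetyl group, whose carbonyl carbon is joined to the ring nitrogen and carries a doubly bonded oxygen and a methyl group. N6 therefore has three bonds to carbon and bears no hydrogen. C9 is the second methylene group of the ring: it is bonded directly to N6 and to the other ring carbon, and it bears H9 and one other hydrogen. H9 thus passes between two neighbouring atoms of the ring, from C9 to N6. At the saddle point, the reacting atoms N6, C9 and H9 form a ring of three atoms. New in the product is the N6-H9 bond: N6 now bears the former H9 beside its three bonds to carbon and carries a formal positive charge, while C9 bears a single hydrogen and a formal negative charge. Counted from the minimum at the reactant end of the path: electronic energies, gas phase, geometries from B3LYP-D3(BJ)/def2-SVP throughout. The barrier of this step: 70.7 kcal/mol at B3LYP/def2-SVP; 70.2 kcal/mol at B3LYP-D3(BJ)/def2-SVP; the move, -0.5 kcal/mol. In its class, 223 steps computed alike, the same change comes to -0.2 kcal/mol in the median and to between -0.6 kcal/mol and +0.2 kcal/mol in eight of ten: this step lies inside that span. The class's median move is small, -0.2 kcal/mol, so it is the allowance that counts; for a next step of this class computed alike, add the class's median to its barrier at B3LYP/def2-SVP and allow 0.4 kcal/mol either way for the barrier at B3LYP-D3(BJ)/def2-SVP: the sum lay that near in eight of ten or more of the steps counted. If nothing is added, this step's barrier at B3LYP/def2-SVP is 0.5 kcal/mol off the one at B3LYP-D3(BJ)/def2-SVP; the sum with the median, 70.5 kcal/mol, is 0.3 kcal/mol off, within the allowance. This step belongs to the 223 steps counted.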